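The question is what the barrier of this step is, given that one saddle point can carry several correct numbers. The structures as drawn are `Cl[C:6]1=[CH:1]C[CH:4]=[CH:7]1.C/[N:9]=[CH:8]/c1ccoc1>>C[N:9]1[C@@H:1]2C[C@@H:4]([CH:7]=[C:6]2Cl)[C@@H:8]1c1ccoc1`. In the five-membered ring of the diene, chlorine sits on C6, next to the terminal carbon C1, and a methylene group links the two ends, C1 and C4. The imine carries a methyl group on N9 and a furyl ring on C8. C1-N9 forms and C4-C8 forms, while C7-C6 rises to a double bond and C4-C7, C6-C1 and C8-N9 each drop to a single bond. The step drawn here, read from left to right, is a hetero-Diels-Alder reaction of a diene with a heterodienophile. The saddle point treated here is the exo one, and its reacting atoms form a ring of six atoms.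

The forecaster reasoned that an imine with no acid on nitrogen would be a poorer partner than a plain alkene. The forecaster thought the chlorine on C6 would weaken the diene's donation a little. It reasoned that the furyl ring would help accept electrons, which is probably mistaken since this electron-rich ring is a pi donor, and that some conjugation would be lost at C8. A diene locked in its reactive conformation should keep the barrier from being extreme. It reasoned that trading two pi bonds for two sigma bonds would normally release much energy. It expected the bicyclic product and the strong carbon-nitrogen double bond lost to give some of that back.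

For the numbers, unless the sentence names something else, read every energy as electronic energy at ωB97M-V/def2-TZVP on geometries from B3LYP-D3(BJ)/def2-SVP in the gas phase and every barrier as measured from the separated molecules. The calculation gives a 23.8 kcal/mol barrier at ωB97M-V/def2-TZVP//B3LYP-D3(BJ)/def2-SVP in the gas phase, in electronic energy, above the separated molecules. On the height of this climb, the blind forecast of 31.0 kcal/mol for the barrier in electronic energy above the separated molecules at ωB97M-V/def2-TZVP//B3LYP-D3(BJ)/def2-SVP in the gas phase came out 7.2 kcal/mol too high.

The same structures can also be taken through other levels. One set of structures, the saddle point and the minima on both sides as optimised at B3LYP-D3(BJ)/def2-SVP, gives a barrier in electronic energy above the separated molecules in the gas phase of 18.5 kcal/mol at B3LYP-D3(BJ)/def2-SVP, 21.2 kcal/mol at M06-2X/6-311+G(d,p), 23.7 kcal/mol at M06-2X/def2-TZVP, 24.3 kcal/mol at ωB97X-D/6-311+G(d,p) and 23.8 kcal/mol at ωB97M-V/def2-TZVP. Taken one at a time, going from B3LYP-D3(BJ)/def2-SVP to M06-2X/6-311+G(d,p)//B3LYP-D3(BJ)/def2-SVP, in electronic energy in the gas phase, raises the barrier, counted from the separated molecules, by 2.7 kcal/mol. Next, going from B3LYP-D3(BJ)/def2-SVP to M06-2X/def2-TZVP//B3LYP-D3(BJ)/def2-SVP, in electronic energy in the gas phase, raises the barrier, counted from the separated molecules, by 5.2 kcal/mol. Last of the three, going from B3LYP-D3(BJ)/def2-SVP to ωB97X-D/6-311+G(d,p)//B3LYP-D3(BJ)/def2-SVP, in electronic energy in the gas phase, raises the barrier, counted from the separated molecules, by 5.8 kcal/mol.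

What remains is where the step leads. The path has a -12.9 kcal/mol reaction energy at ωB97M-V/def2-TZVP//B3LYP-D3(BJ)/def2-SVP in the gas phase, in electronic energy, between the minima at the two ends of the path. The same path shows a -9.2 kcal/mol reaction energy at B3LYP-D3(BJ)/def2-SVP in the gas phase, in electronic energy, between the minima at the two ends of the path. The step has a -17.8 kcal/mol reaction energy at ωB97M-V/def2-TZVP//B3LYP-D3(BJ)/def2-SVP in the gas phase, in electronic energy, between the separate, relaxed molecules of the two sides. The blind forecast of -15.0 kcal/mol for the reaction energy in electronic energy between the separate, relaxed molecules of the two sides at ωB97M-V/def2-TZVP//B3LYP-D3(BJ)/def2-SVP in the gas phase came out 2.8 kcal/mol too high.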